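At the reactant end of the path stand the two partners, the nitrone `C/[N+:2]([O-:1])=[CH:4]/c1cccc(C#N)c1` and the alkyne `C[C:8]#[C:6]C(F)F`. The reaction as drawn is `C/[N+:2]([O-:1])=[CH:4]/c1cccc(C#N)c1.C[C:8]#[C:6]C(F)F>>C[N:2]1[O:1][C:6](C(F)F)=[C:8](C)[C@H:4]1c1cccc(C#N)c1`.

As drawn, from left to right, this step is a 1,3-dipolar cycloaddition of a nitrone to an alkyne.

In the nitrone, N2 carries a methyl group and a formal positive charge, O1 carries a formal negative charge, and N2 is double-bonded to C4. C4 holds one hydrogen and the aryl ring with its cyano group. In the alkyne, C8 and C6 are joined by a triple bond; C8 bears a methyl group and C6 a difluoromethyl group. On the product side of the drawing, O1 is bonded to C6, and C4 is bonded to C8. Two bonds form, C4-C8 and O1-C6. C4-N2 drops to a single bond, and C8-C6 is drawn as a double bond on that side. The formal charges on N2 and O1 are absent from the drawn product, where N2 keeps its methyl group and its bond to O1. The product holds a five-membered ring of one oxygen, one nitrogen and three carbons. C4 is drawn there as a stereocentre, with the aryl ring still attached.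

Following this change along the path calls for a common reference for the energies: unless something else is named, barriers are counted from the complex of the two partners and given in electronic energy, in the gas phase, at B3LYP-D3(BJ)/def2-SVP. Bond orders are needed as well, and the bond orders are of Wiberg's kind, in the IAO basis. The path has a single stage.

Where on the path does the transition state lie? The transition state comes at 45% of the stretch of the path in which the bonds change. What are the energy and the state of C4-C8 and O1-C6 at that saddle point? At 45% of the stretch of the path in which the bonds change, the electronic energy at B3LYP-D3(BJ)/def2-SVP in the gas phase is 21.6 kcal/mol above the complex of the two partners, with C4-C8 at 2.22 Å (bond order 0.33), O1-C6 at 2.03 Å (0.35). How far have the two forming bonds come there? Early or late is judged here by the bond orders: on average the two forming bonds have come 34% of their way at the transition state (early under 40%, late over 60%), which makes it early; the place on the way, in per cent of the stretch, is a second measure. How high is the barrier of the step? The calculation gives a 21.6 kcal/mol barrier in electronic energy above the complex of the two partners at B3LYP-D3(BJ)/def2-SVP in the gas phase. The same saddle point carries a 22.4 kcal/mol barrier in electronic energy above the complex of the two partners at ωB97M-V/def2-TZVP//B3LYP-D3(BJ)/def2-SVP in the gas phase.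

Beyond the saddle point, how do C4-C8 and O1-C6 stand? At 74% of the stretch of the path in which the bonds change, the electronic energy at B3LYP-D3(BJ)/def2-SVP in the gas phase is 5.5 kcal/mol above the complex of the two partners, with C4-C8 at 1.84 Å (bond order 0.75), O1-C6 at 1.71 Å (0.74). At 74% of that stretch the path is not yet at its end: the energy there lies 37.4 kcal/mol above the minimum at the product end of the path. The step has a reaction energy that comes to -31.9 kcal/mol in electronic energy between the minima at the two ends of the path at B3LYP-D3(BJ)/def2-SVP in the gas phase.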